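Let us put the step on the board as drawn: `O=C1CC/[N+:8](=[CH:7]\C2CC2)[N-:1]1.C[CH:6]=[O:4]>>C[C@H:6]1[C@@H:7](C2CC2)[N:8]2CCC(=O)[N:1]2[O:4]1`. We read the left-hand side to begin with. C7 carries a cyclopropyl group and one hydrogen, and it is double-bonded to N8, which bears the formal positive charge. N8 is bonded to N1, which bears the formal negative charge, and N1 is bonded to the ring's carbonyl carbon. The two nitrogens, that carbonyl carbon and two methylene groups make up a ring of five atoms. On the partner, C6 carries a methyl group and one hydrogen, and it is double-bonded to O4.

Which bonds have to change? Comparing the two sides, we see that two bonds form, C7-C6 and N1-O4. C7-N8 drops to a single bond, and C6-O4 drops to a single bond. The product has two rings of five atoms, and they share the nitrogen-nitrogen bond.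

As drawn, from left to right, this step is a 1,3-dipolar cycloaddition of an azomethine imine to a carbonyl group. This way round is one of two ways in which these two partners could add; calculation alone does not settle which way such partners take in an experiment.

The saddle point we are discussing has the endo shape. Now, what do we mean when we say "the barrier" of this saddle point? One saddle point can be quoted as several numbers, all of them correct, so we had better fix our terms before we write anything down. Unless the sentence names something else, read every energy as electronic energy at ωB97M-V/def2-TZVP on geometries from B3LYP-D3(BJ)/def2-SVP in the gas phase and every barrier as measured from the separated molecules.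

How high, then, does the saddle point stand? On those terms, this step has a barrier of 23.2 kcal/mol above the separated molecules, in electronic energy at ωB97M-V/def2-TZVP//B3LYP-D3(BJ)/def2-SVP in the gas phase.

What happens to that number if we leave every atom where it is and change only the method that evaluates the energy? Keeping the structures of the saddle point and of the minima on both sides as B3LYP-D3(BJ)/def2-SVP gave them, the barrier in electronic energy above the separated molecules in the gas phase is 20.0 kcal/mol at B3LYP-D3(BJ)/def2-SVP, 21.2 kcal/mol at M06-2X/6-31G(d), 17.5 kcal/mol at PBE0-D3(BJ)/def2-SVP, 22.5 kcal/mol at ωB97X-D/6-311+G(d,p) and 23.2 kcal/mol at ωB97M-V/def2-TZVP.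

Let us take the level that produced the geometries as our reference and walk through the others one at a time. We start with the first comparison: from B3LYP-D3(BJ)/def2-SVP to M06-2X/6-31G(d)//B3LYP-D3(BJ)/def2-SVP the barrier, counted from the separated molecules, rises by 1.2 kcal/mol; both barriers are in electronic energy in the gas phase. The second comparison goes like this: from B3LYP-D3(BJ)/def2-SVP to PBE0-D3(BJ)/def2-SVP//B3LYP-D3(BJ)/def2-SVP the barrier, counted from the separated molecules, falls by 2.5 kcal/mol; both barriers are in electronic energy in the gas phase. For the third, from B3LYP-D3(BJ)/def2-SVP to ωB97X-D/6-311+G(d,p)//B3LYP-D3(BJ)/def2-SVP the barrier, counted from the separated molecules, rises by 2.5 kcal/mol; both barriers are in electronic energy in the gas phase.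

Where does the step lead? We leave the saddle point and turn to the two ends of the path.

The step has a reaction energy that comes to 27.9 kcal/mol between the minima at the two ends of the path, in electronic energy at B3LYP-D3(BJ)/def2-SVP in the gas phase.

It also has a reaction energy that comes to 20.5 kcal/mol between the minima at the two ends of the path, in electronic energy at ωB97M-V/def2-TZVP//B3LYP-D3(BJ)/def2-SVP in the gas phase.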